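`c1(Cl)sccc1COc1c(cc(cc1[C:3](n1ccnc1)=[CH2:5])Cl)Cl.C1CCCC[CH:6]1`

A: On C3 sit an imidazole ring, bound through nitrogen, and a dichlorinated aryl ring with an ether oxygen next to the point of attachment. C5, the neighbour of C3, is a methylene end, and C6 is the radical carbon of the cyclohexyl ring. The reaction as drawn: `c1(Cl)sccc1COc1c(cc(cc1[C:3](n1ccnc1)=[CH2:5])Cl)Cl.C1CCCC[CH:6]1>>C(c1c(Cl)scc1)Oc1c(cc(Cl)cc1[C:3](n1ccnc1)[CH2:5][CH:6]1CCCCC1)Cl`

B: Which bonds change?

A: C5-C6 forms and C5-C3 becomes single. What happens here is an attack of a carbon radical at the methylene end of a vinyl arene.

B: What would one expect from the structures alone?

A: The forecaster expected a clearly exothermic step, with the new radical at C3 stabilised by the aryl ring and the imidazole nitrogen. It reasoned that the transition state would be early, with the new bond long. The forecaster thought that the two rings should help charge transfer from the radical. It also expected the ether group to twist the aryl ring, at some cost in delocalisation. The forecaster argued that the large substrate should bind the radical by dispersion, and that part of this binding would be lost at the saddle point.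

B: How do the bonds look at the transition state?

A: The calculation places it at C5-C6 measuring 2.34 Å at the saddle point, beside C5-C3 measuring 1.35 Å at the saddle. Concerning the new bond, the forecast of 2.31 Å for C5-C6 is 0.03 Å shorter than the calculated value.

B: And on either side of that picture?

A: The two sides show C5-C3 of length 1.33 Å at the path's start and C5-C3 measuring 1.49 Å at the product end, with a C5-C6 distance of 1.55 Å at the product end.

B: What is the barrier?

A: The scale is gas-phase electronic energy, from the two partners' complex. Both energies and geometries were computed with OrbMol v2, a neural network potential. The climb comes out as a 4.7 kcal/mol barrier. The blind forecast of 8.0 kcal/mol for the barrier lies 3.3 kcal/mol over the calculated value. The start is one located arrangement of the partners, in one conformer, which need not be the lowest.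

B: And the energy of the whole step?

A: Next comes a -29.0 kcal/mol reaction energy, between the path's two minima. The potential stands in for ωB97M-V/def2-TZVPD.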